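`C[C:1](C)=[O+:4][O-:5]`

Let us look at C1 on the board: two methyl groups sit on it, and a double bond joins it to O4. O4 carries a formal positive charge. O5 is bound to O4 alone and carries a formal negative charge. Here is the step as drawn: `C[C:1](C)=[O+:4][O-:5]>>C[C:1]1(C)[O:4][O:5]1`. The step drawn here, read from left to right, is a closure of a carbonyl oxide to a dioxirane. Reading the two sides against each other, we see that C1-O5 forms and C1-O4 drops to a single bond. The right-hand side is a ring of three atoms, with both methyl groups on its one carbon.

What would we guess from the drawing alone, with no computer in the room? The forecaster reasoned that the dipole would have to give up its conjugation on closing. It reasoned that the carbon would have to pyramidalize as well. The forecaster expected the climb to pay for both of these. The forecaster thought the ring would lie below the open dipole, and it reasoned that the open dipole was a high-energy species.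

Now we want a number, and we have to agree on which number we mean. What follows is electronic energy at ωB97M-V/def2-TZVP on geometries from B3LYP-D3(BJ)/def2-SVP in the gas phase wherever nothing else is named, with each barrier counted from the reactant at its lowest located minimum. Counted that way, the calculation gives a barrier of 21.1 kcal/mol in electronic energy above the reactant at its lowest located minimum at ωB97M-V/def2-TZVP//B3LYP-D3(BJ)/def2-SVP in the gas phase. Concerning the height of this saddle point, the blind forecast of 20.0 kcal/mol for the barrier in electronic energy above the reactant at its lowest located minimum at ωB97M-V/def2-TZVP//B3LYP-D3(BJ)/def2-SVP in the gas phase was 1.1 kcal/mol too low, which counts as a hit.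

That is one barrier, and the same saddle point carries several others, so let us walk along the kinds of energy, starting from the bare electronic one. Zero-point energy is the vibrational energy that a molecule keeps even at absolute zero. Putting it in, we write down a barrier of 20.1 kcal/mol in electronic energy with zero-point energy above the reactant at its lowest located minimum at ωB97M-V/def2-TZVP//B3LYP-D3(BJ)/def2-SVP in the gas phase. Next on the board comes a barrier of 19.8 kcal/mol in enthalpy above the reactant at its lowest located minimum at ωB97M-V/def2-TZVP//B3LYP-D3(BJ)/def2-SVP in the gas phase. Then we reach a barrier of 20.4 kcal/mol in free energy (harmonic, 1 atm) above the reactant at its lowest located minimum at ωB97M-V/def2-TZVP//B3LYP-D3(BJ)/def2-SVP in the gas phase. Beside it we put a barrier of 20.4 kcal/mol in free energy (harmonic, 1 M) above the reactant at its lowest located minimum at ωB97M-V/def2-TZVP//B3LYP-D3(BJ)/def2-SVP in the gas phase. The treatment of the low modes brings a barrier of 20.4 kcal/mol in free energy (low modes after Grimme, 1 atm) above the reactant at its lowest located minimum at ωB97M-V/def2-TZVP//B3LYP-D3(BJ)/def2-SVP in the gas phase. The last entry in this column is a barrier of 20.4 kcal/mol in free energy (low modes after Grimme, 1 M) above the reactant at its lowest located minimum at ωB97M-V/def2-TZVP//B3LYP-D3(BJ)/def2-SVP in the gas phase.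

Now we leave the structures alone and change the method that prices them. Keeping the structures of the saddle point and of the minima on both sides as B3LYP-D3(BJ)/def2-SVP gave them, the barrier in electronic energy above the reactant at its lowest located minimum in the gas phase is 23.7 kcal/mol at B3LYP-D3(BJ)/def2-SVP, 23.8 kcal/mol at M06-2X/6-311+G(d,p), 23.4 kcal/mol at ωB97X-D/6-311+G(d,p) and 21.1 kcal/mol at ωB97M-V/def2-TZVP. Taking these pair by pair, set against B3LYP-D3(BJ)/def2-SVP, M06-2X/6-311+G(d,p)//B3LYP-D3(BJ)/def2-SVP moves the barrier, counted from the reactant at its lowest located minimum, by 0.2 kcal/mol, which counts as about the same, both in electronic energy in the gas phase. For the remaining pair, set against B3LYP-D3(BJ)/def2-SVP, ωB97X-D/6-311+G(d,p)//B3LYP-D3(BJ)/def2-SVP moves the barrier, counted from the reactant at its lowest located minimum, by 0.3 kcal/mol, which counts as about the same, both in electronic energy in the gas phase.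

Where does the closure lead us? The two ends of the path show a -23.1 kcal/mol reaction energy in electronic energy between the minima at the two ends of the path at ωB97M-V/def2-TZVP//B3LYP-D3(BJ)/def2-SVP in the gas phase. The separate molecules give a -23.1 kcal/mol reaction energy in electronic energy between the separate, relaxed molecules of the two sides at ωB97M-V/def2-TZVP//B3LYP-D3(BJ)/def2-SVP in the gas phase. We also note a -18.7 kcal/mol reaction energy in electronic energy between the minima at the two ends of the path at B3LYP-D3(BJ)/def2-SVP in the gas phase. The blind forecast of -25.0 kcal/mol for the reaction energy in electronic energy between the separate, relaxed molecules of the two sides at ωB97M-V/def2-TZVP//B3LYP-D3(BJ)/def2-SVP in the gas phase was 1.9 kcal/mol too low, which counts as a hit.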